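Exam question: trace the step `FC(F)[C:8]#[N+:3][S-:2].C/[CH:9]=[N:5]/c1ccc(Cl)cc1>>C[C@H:9]1[C:8](C(F)F)=[N:3][S:2][N:5]1c1ccc(Cl)cc1` from the drawn structures to its barrier and its end point. Which of the two new bonds has come further when the transition state is reached?

As drawn, from left to right, this step is a 1,3-dipolar cycloaddition of a nitrile sulfide to an imine. This way round is computed here as a rival to the other one; whether partners of these two kinds take it in an experiment is not said here. Partner A is `FC(F)[C:8]#[N+:3][S-:2]`, which bears S2, N3 and C8, and partner B is `C/[CH:9]=[N:5]/c1ccc(Cl)cc1`, which bears N5 and C9.

Start with the drawing. In partner A, C8 carries the difluoromethyl group, N3 has a formal positive charge and S2 a formal negative one. In partner B, C9 carries a methyl group and a hydrogen, and N5 carries the chlorophenyl ring. Two bonds form, C8-C9 and S2-N5, and each joins an end of partner A to an end of partner B. C8-N3 is drawn triple on the left and double on the right. C9-N5 is drawn double on the left and drops to a single bond. The product is a five-membered ring holding one sulfur, two nitrogens and two carbons.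

That leaves several open questions. Do the new bonds grow in one stage or two? Which partner gives electrons to the other? What does it cost to bend each partner into shape, how high is the barrier, and where does the step end?

Geometry comes first. The saddle point shows 2.07 Å for C8-C9 and 2.81 Å for S2-N5 at the transition state. The new ring closes with C8-C9 measuring 1.53 Å at the product end of the path and S2-N5 measuring 1.77 Å.

To judge how far each bond has travelled, note that the bond orders are of Wiberg's kind, in the IAO basis and the charges are IAO charges, at B3LYP-D3(BJ)/def2-SVP. C8-C9 has covered 38% of the way to its product bond order at the transition state, and S2-N5 has covered 22% of the way to its product bond order. Along the path S2-N5 lags behind C8-C9. Along the path the bonds change in one stage. The two forming bonds have made 30% of their change in bond order on average at the transition state, and the transition state is early. The optimised structure has a single imaginary frequency of 411i cm-1, and C8-C9 makes up 94% of the stretching of the two forming bonds in the imaginary mode.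

Energies come next. The level is ωB97M-V/def2-TZVP//B3LYP-D3(BJ)/def2-SVP in the gas phase and the energies are given in electronic energy, unless something else is named; a barrier is counted from the separated molecules.

For the flow of electrons, two pairings of frontier orbitals are open: the gap from the HOMO of partner A to the LUMO of partner B at B3LYP-D3(BJ)/def2-SVP, 5.5 eV, is larger than the gap from the HOMO of partner B to the LUMO of partner A at B3LYP-D3(BJ)/def2-SVP, 4.7 eV. The partners carry a net charge of 0.01 e on partner A at the transition state and a net charge of -0.01 e on partner B at the transition state. For S2 alone, the calculation has -0.01 e on S2 at the reactant end of the path and 0.14 e on S2 at the transition state.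

Now the cost of bending, set against what the bent partners regain from each other: the 15.7 kcal/mol of electronic energy to distort partner A, the 7.6 kcal/mol of electronic energy to distort partner B and the electronic interaction energy of -20.2 kcal/mol between them add up to the barrier of 3.1 kcal/mol in electronic energy above the separated molecules at B3LYP-D3(BJ)/def2-SVP in the gas phase.

For the height of the climb, the calculation gives a barrier of 11.7 kcal/mol in electronic energy above the separated molecules at ωB97M-V/def2-TZVP//B3LYP-D3(BJ)/def2-SVP in the gas phase. The step closes with a reaction energy in electronic energy between the separate, relaxed molecules of the two sides at ωB97M-V/def2-TZVP//B3LYP-D3(BJ)/def2-SVP in the gas phase that comes to -43.7 kcal/mol.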